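`[Pd+:1](<-[P:4](C)(C)C)(<-[P:2](C)(C)C)[CH2:5][CH2:6]c1cc(cc2c1cc([nH]2)C(NC[C@H]1[C@H]2C[C@@H](CC1)C2(C)C)=O)Cl`

Start at the metal, where P2, P4 and C5 are bonded to Pd1. C5 is a methylene group, and its neighbour C6 carries H6 and an indole ring. That ring bears a chloro group and an amide, and the amide nitrogen leads through a methylene to a bridged bicyclic group with its pair of methyl groups. Here is the step you are reading: `[Pd+:1](<-[P:4](C)(C)C)(<-[P:2](C)(C)C)[CH2:5][CH2:6]c1cc(cc2c1cc([nH]2)C(NC[C@H]1[C@H]2C[C@@H](CC1)C2(C)C)=O)Cl>>[PdH+:1]<-1(<-[P:2](C)(C)C)(<-[CH:6](c2c3cc([nH]c3cc(Cl)c2)C(NC[C@@H]2CC[C@@H]3C[C@H]2C3(C)C)=O)=[CH2:5]1)<-[P:4](C)(C)C`. The drawing shows a beta-hydride elimination at cationic palladium. Which ligands share the metal with C5? At the start Pd1 bears two trimethylphosphine ligands. The complex is a singly charged cation, taken without a counterion. The source of both energies and geometries is OrbMol v2, a neural network potential. What does the drawing leave out? At the start H6 and C6 are held by Pd1 in an agostic contact, which the drawing omits. Which bonds change? As drawn, Pd1-H6 forms, and C6-H6 breaks; C6 joins Pd1 as part of the bound alkene.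

The forecaster saw the structures, the kind of step and a remark on the starting form, and no number. It reasoned that H6 already touched Pd1 and that C6-H6 was already stretched, so no site had to open and the barrier should be small. The positive charge, it judged, made Pd1 hungry for electrons, which strengthened the agostic hold and favoured moving the hydride. Against that, H6 sat opposite P2, and the phosphine donors would compete with the new hydride, leaving the product fairly high in energy and the saddle point late. The aryl group on C6 looked helpful, as it could carry partial positive charge at that carbon and conjugate with the forming alkene, though the stable agostic start and the strained geometry kept the barrier from vanishing. The remote chloro, amide and bicyclic groups seemed to matter little, and it settled on a small barrier, with Pd1-H6 almost a full bond at the transition state and C6-H6 largely broken.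

Now turn from the forecast to the calculation. OrbMol v2 imitates ωB97M-V/def2-TZVPD, and a small network trained at this level on like steps corrected the electronic energies. What does the climb cost you? Barriers start from the first minimum, as gas-phase electronic energy. The step passes over a barrier of 5.0 kcal/mol. The path started from one starting conformer. The guess for the barrier, 6.0 kcal/mol, lay 1.0 kcal/mol too high. How do the two ends compare? The end minus the start is -0.8 kcal/mol, too little to call one the lower. Zero-point energy is left out of the electronic energies, while a hydrogen moves in this step.

Take your pencil and follow H6, the atom that travels. In the starting form C6-H6 is 1.18 Å, at the top of the barrier 1.69 Å, and the guess of 1.52 Å for C6-H6 at the transition state was 0.17 Å too short. Where does it land on the metal? Pd1-H6 is 1.59 Å at the top of the barrier and 1.55 Å in the final form, and for Pd1-H6 at the saddle point the guess was 1.62 Å, 0.03 Å too long. What do the carbons do meanwhile? In the starting form Pd1-C6 is 2.34 Å, at the top of the barrier 2.30 Å. Pd1-C5 goes from 2.03 Å in the starting form to 2.15 Å at the top of the barrier and to 2.35 Å in the final form. C5-C6 comes to 1.41 Å at the top of the barrier, against 1.50 Å in the starting form and 1.36 Å in the final form. And the phosphines? Pd1-P2 passes from 2.26 Å through 2.34 Å at the top of the barrier to 2.40 Å, and Pd1-P4 passes from 2.37 Å in the starting form to 2.31 Å at the top of the barrier and to 2.27 Å in the final form. The angle C5-Pd1-P2 goes from 93° in the starting form to 93° at the top of the barrier and to 92° in the final form. At the start C5 stands across Pd1 from P4, at the end the former H6 from P2, and no rearranged form was calculated. The other steps of the cycle were left out.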